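What stands on the reacting atoms? In the reactant `C[C@@:6]1(N)C[C@H:7]1[CH2:8][CH:9]=O` a three-membered ring holds C6 and C7. C6 carries a methyl group and an amino group and has no hydrogen. C7 carries the side chain: the methylene carbon C8, and behind it the formyl carbon C9 with its oxygen.

Which bonds have to change to give the product `C[C@@:6](N)(C[CH:7]=[CH2:8])[CH:9]=O`? The ring bond C6-C7 breaks. The side-chain bond C9-C8 breaks. A new bond C6-C9 forms, so the formyl group stands on the carbon that has the methyl and amino groups. C7-C8 rises to a double bond and is the vinyl end of the product. The four labelled atoms close a ring of four at the transition state.

What would one expect from the structures alone? The forecaster reasoned that the amino and methyl groups on C6 should weaken the ring bond. It reasoned that the nitrogen lone pair would steady positive character on C6. The forecaster thought that the formyl carbon could bear being bonded in part to two carbons. A cyclic arrangement of four centres was still expected to cost energy, so the forecaster expected a barrier pulled down by these groups but not to a small value. For the geometry, the forecaster expected C9-C8 to be stretched considerably. It reasoned that the new bond to the quaternary carbon should remain long. Counted in bond order, the forecaster expected the breaking C9-C8 to have come further than the forming C6-C9.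

How long are the three bonds at the saddle point? The calculation gives 2.08 Å for C6-C7 and 1.77 Å for C9-C8 and 2.06 Å for C6-C9 at the transition state. On the breaking side-chain bond: the forecast of 2.05 Å for C9-C8 was 0.28 Å too long. On the forming bond: the forecast of 2.25 Å for C6-C9 was 0.19 Å too long.

How far has each bond changed? A word on the scale is needed here: bond orders are Wiberg bond orders in the IAO basis and charges are IAO charges, at B3LYP-D3(BJ)/def2-SVP on the data set's geometries. For the ring bond the calculation gives a C6-C7 bond order of 0.21 at the transition state, and C6-C7 stands at 78% of its change in bond order. Around the formyl carbon, C9-C8 stands at 41% of its change in bond order, and C6-C9 stands at 44% of its change in bond order. Set against the side-chain bond, C6-C7 is further along than C9-C8 at the transition state. On the pair at the formyl carbon: the blind forecast that C9-C8 would be further along than C6-C9 at the transition state stays open: the calculation does not settle it. The future double bond shows a C7-C8 bond order of 1.20 at the transition state.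

Which side does the saddle point look like? By the calculation, on average the three forming and breaking bonds stand at 54% of their change in bond order, and the saddle point is central.

Where does the charge sit among the four atoms? The calculation finds a charge of 0.12 e on C6 at the transition state and a charge of -0.32 e on C8.

How high is the barrier? The convention comes before the number: unless something else is named, an energy here is an electronic energy at B3LYP-D3/TZVP in the gas phase, and a barrier is counted from the reactant as the data set optimised it on its own. Bond orders and charges are ours, at B3LYP-D3(BJ)/def2-SVP on the geometries of the RGD1 data set; the energies are that set's own, at B3LYP-D3/TZVP; the set assigned the saddle point to this reaction with a trained classifier, and it reports no path followed from it at a DFT level. The data set lists this step in the opposite direction: the side told here as the reactant is the one that it lists as the product, and the barrier told here is counted from the data set's own energies of the saddle point and of that side. The calculation gives a 60.0 kcal/mol barrier in electronic energy at B3LYP-D3/TZVP in the gas phase (above the reactant as the data set optimised it on its own). On the height of the climb: the blind forecast of 36.0 kcal/mol for the barrier in electronic energy at B3LYP-D3/TZVP in the gas phase (above the reactant as the data set optimised it on its own) was 24.0 kcal/mol too low.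

How do the two sides compare? The calculation gives a -6.8 kcal/mol reaction energy in electronic energy at B3LYP-D3/TZVP in the gas phase (between the molecules of the two sides, each as the data set optimised it on its own). For the way back it gives a 66.8 kcal/mol reverse barrier in electronic energy at B3LYP-D3/TZVP in the gas phase (above the product as the data set optimised it on its own).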